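Let's begin with the bonds you have to make and break in this reaction: `COC(=O)[C:9](C#N)=[N+:5]=[N-:2].CCS(=O)(=O)[C:6]#[N:8]>>CCS(=O)(=O)[C:6]1=[N:8][N:2]=[N:5][C@@:9]1(C#N)C(=O)OC`. The step drawn here, read from left to right, is a 1,3-dipolar cycloaddition of a diazo compound to a nitrile.

Which bonds must you make? Two of them: C9-C6 and N2-N8. And which must you break? None outright, as drawn: every other change is a change of bond order. C9-N5 drops to a single bond, and C6-N8 drops from a triple to a double bond. N5-N2 is drawn as a double bond on both sides of the arrow.

What are you starting from? The diazo compound is `COC(=O)[C:9](C#N)=[N+:5]=[N-:2]`. Its carbon, C9, carries a cyano group and a methyl ester group and has no hydrogen. C9 is doubly bonded to N5, which bears the formal plus charge, and N5 is doubly bonded to the terminal N2, which bears the formal minus charge. The two ends of this three-atom unit are therefore C9 and N2.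

The nitrile is `CCS(=O)(=O)[C:6]#[N:8]`. Its two reacting atoms are C6 and N8, joined by a triple bond. C6 bears the ethylsulfonyl group, attached through sulfur, and N8 bears no substituent.

How do the ends pair up? C9 meets C6, and N2 meets N8.

What is new in `CCS(=O)(=O)[C:6]1=[N:8][N:2]=[N:5][C@@:9]1(C#N)C(=O)OC`? A ring of five atoms has closed, made up of C9, C6, N8, N2 and N5. C9 now bears N5, C6, the cyano group and the ester group, and it is a stereocentre. C6 keeps its ethylsulfonyl group, and the formal charges are gone.

The geometries come from B3LYP-D3(BJ)/def2-SVP; the barriers, electronic energies in the gas phase, count from the separated molecules. This step's barrier is 22.7 kcal/mol at M06-2X/def2-TZVP and 20.1 kcal/mol at ωB97M-V/def2-TZVP: it moves by -2.6 kcal/mol. Among the 51 steps of its class computed alike the median move is -1.9 kcal/mol; between -2.8 kcal/mol and -1.0 kcal/mol lie eight of ten: this step lies inside that span. For a next step of this class computed alike: add the class's median to the barrier at M06-2X/def2-TZVP and allow for 0.9 kcal/mol: in eight of ten or more of these steps the sum lay that near the barrier at ωB97M-V/def2-TZVP. For this step too the sum came within the allowance: 20.8 kcal/mol, 0.7 kcal/mol from its barrier at ωB97M-V/def2-TZVP; with nothing added the two barriers lie 2.6 kcal/mol apart; this step is one of the 51 steps counted.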